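`CC(C)c1nc(C(=O)NC[C@@H]2[C@H]3C[N:4](C(C)C)C[C@@H]23)c2ccccn12.C=C[CH2:1][Br:6]`

The bonds to be made and broken here are N4-C1 and C1-Br6, in the reaction `CC(C)c1nc(C(=O)NC[C@@H]2[C@H]3C[N:4](C(C)C)C[C@@H]23)c2ccccn12.C=C[CH2:1][Br:6]>>C=C[CH2:1][N@@+:4]1(C(C)C)C[C@@H]2[C@@H](CNC(=O)c3nc(C(C)C)n4ccccc34)[C@@H]2C1.[Br-:6]`. N4-C1 forms and C1-Br6 breaks. In kind, the step is an SN2 attack on an alkyl halide by a tertiary amine. In the reactants N4 bears three carbon substituents, an isopropyl group and two ring methylene groups, and C1 is the methylene carbon of the allyl bromide, bonded to Br6 and to the vinyl group. In the product N4 bears four carbon substituents and a formal positive charge, and Br6 has become a bromide anion. The substrate also carries a five-membered ring fused to a three-membered ring, and both rings are present on each side of the arrow. OrbMol v2, a neural network potential, gave the structures and energies.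

Every barrier below belongs to one and the same saddle point. How high is it, in which kind of energy, and counted from which zero? Throughout, barriers start at the separated molecules and are given as gas-phase electronic energy, where nothing else is named. On this convention, the step has a barrier that comes to 15.4 kcal/mol in electronic energy above the separated molecules. Only one starting conformer was followed.

The next kind of energy on hand is free energy, where the calculation places a barrier that comes to 31.6 kcal/mol in free energy (Grimme, 1 atm) above the separated molecules. Going from electronic energy to free energy (Grimme, 1 atm) raises the barrier, counted from the separated molecules, by 16.2 kcal/mol. A standard state is the agreed pressure or concentration at which each species is taken to be present when a free energy is quoted, and for dissolved species it is a fixed concentration. With the other standard state, the same saddle point has a barrier that comes to 29.7 kcal/mol in free energy (Grimme, 1 M) above the separated molecules. Going from electronic energy to free energy (Grimme, 1 M) raises the barrier, counted from the separated molecules, by 14.3 kcal/mol.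

What of the zero? Beside the separated molecules stands a second reference, the two partners joined as one associated unit. For that reference the step shows a barrier that comes to 26.2 kcal/mol in electronic energy above the complex of the two partners. Counted from the complex of the two partners the barrier in electronic energy is 10.8 kcal/mol higher than counted from the separated molecules. The corresponding free energy gives a barrier that comes to 27.8 kcal/mol in free energy (Grimme, 1 atm) above the complex of the two partners. The potential learned from ωB97M-V/def2-TZVPD.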